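`C[C:5](=O)[O:3]/[C:9](C)=[N:1]/c1ccncc1>>C[C:5](=O)[N:1](c1ccncc1)[C:9](C)=[O:3]`

`COC/[N:1]=[C:9](\C)[O:3][C:5](C)=O>>COC[N:1]([C:9](C)=[O:3])[C:5](C)=O`

The two reactions shown share their class: either one, taken from left to right as drawn, is a Mumm rearrangement.

The same four labelled atoms carry the change in the 4-pyridyl member and in the methoxymethyl member: N1, O3, C5 and C9. On the left-hand side of each reaction stands one molecule in which O3 links two carbons: C5, the carbonyl carbon of an acetyl group, and C9, which bears a methyl group and is doubly bonded to N1. On the right-hand side stands one isomer of that molecule, in which N1 is bonded to both C5 and C9, and O3 is the carbonyl oxygen on C9. The new bond is N1-C5, and O3-C5 is lost. Between the two sides, C9-N1 drops to a single bond and C9-O3 rises to a double bond. The one group that is changed is the substituent on N1: a pyridine ring in the 4-pyridyl member, a methoxymethyl chain in the methoxymethyl member. On both sides of each reaction this group stands directly on N1, an atom whose bonds change. In the 4-pyridyl member, the ring carbon bonded to N1 lies opposite the ring nitrogen. In the methoxymethyl member, a methylene carbon is bonded to N1, and the ether oxygen lies next to that methylene carbon.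

Only the medium changes; the reaction energies stay electronic and at B3LYP-D3(BJ)/def2-SVP; for both members the reaction energy is taken between the reactant and the product, each at its lowest located minimum, right-hand side less left-hand side; reactants and products keep their gas-phase structures, and the solvent model is applied to these in a single-point calculation; lower means further towards the negative; at 1.0 kcal/mol or less apart, two reaction energies are too close to call.

In the gas phase the reaction energy of the 4-pyridyl member is -12.4 kcal/mol and that of the methoxymethyl member -20.4 kcal/mol: a difference of 8.0 kcal/mol, and the methoxymethyl member lies lower.

The 4-pyridyl member has a reaction energy of -13.4 kcal/mol in a conductor-like polarizable continuum model of acetonitrile, the methoxymethyl member one of -20.5 kcal/mol; the difference comes to 7.1 kcal/mol, and the lower value belongs to the methoxymethyl member.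

On paper, the methoxymethyl member's reaction forwards and the 4-pyridyl member's backwards add up to an exchange, whose energy is the methoxymethyl member's reaction energy less the 4-pyridyl member's.

As the medium changes, the 4-pyridyl member's reaction energy shifts by -1.0 kcal/mol, the methoxymethyl member's by -0.1 kcal/mol; the difference reads -8.0 kcal/mol in the gas phase and -7.1 kcal/mol in the conductor-like model of acetonitrile and so changes by 0.9 kcal/mol.

For this class the count runs over 141 pairs, which draw on 117 reactions: this change of medium shifts a reaction energy by 0.9 kcal/mol and the difference within a pair by 0.7 kcal/mol, median sizes; in eight pairs out of ten the difference changes by at most 1.1 kcal/mol; ranking is possible in the gas phase for 100 pairs: in the conductor-like model of acetonitrile the ranking comes out the same in 96, opposite in none, too close to call in 4; this pair was itself counted for the class.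

Given a further pair from this class, take the difference in the conductor-like model of acetonitrile to be its value in the gas phase: within 1.1 kcal/mol of that value eight times out of ten; in 96 of the 100 ranked pairs the lower member stays the same; one reaction energy alone shifts by 0.9 kcal/mol in the median, more than the 0.7 kcal/mol of a difference but short of double; the 1.1 kcal/mol reflects how the differences scatter, not how accurate the continuum model is.

In this pair the difference changes by 0.9 kcal/mol, within the rule's 1.1 kcal/mol; and the methoxymethyl member keeps the lower reaction energy from the gas phase to the conductor-like model of acetonitrile.

How often such an estimate holds was counted on some computed cases of the class; for further cases it may hold less often.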